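I want the frontier orbitals of the two molecules in `C[N:4]=[N+:1]=[N-:8].FC(F)(F)[C:5]#[N:9]>>C[n:4]1[n:1][n:8][n:9][c:5]1C(F)(F)F`. Partner A is `C[N:4]=[N+:1]=[N-:8]`, which bears N1, N4 and N8, and partner B is `[N:9]#[C:5]C(F)(F)F`, which bears C5 and N9. Energies are given in electronic energy at ωB97M-V/def2-TZVP//B3LYP-D3(BJ)/def2-SVP in the gas phase, unless something else is named, and a barrier is counted from the separated molecules. Partner A has the HOMO of partner A at -7.0 eV at B3LYP-D3(BJ)/def2-SVP and the LUMO of partner A at -0.8 eV at B3LYP-D3(BJ)/def2-SVP. Partner B has the HOMO of partner B at -10.7 eV at B3LYP-D3(BJ)/def2-SVP and the LUMO of partner B at -0.9 eV at B3LYP-D3(BJ)/def2-SVP. Which pairing of filled and empty orbital has the smaller gap? The gap from the HOMO of partner B to the LUMO of partner A at B3LYP-D3(BJ)/def2-SVP, 9.9 eV, is larger than the gap from the HOMO of partner A to the LUMO of partner B at B3LYP-D3(BJ)/def2-SVP, 6.1 eV. I hold on to that and move to the bonds.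

The step drawn here, read from left to right, is a 1,3-dipolar cycloaddition of an organic azide to a nitrile.

Now the drawing. The methyl group sits on N4. The trifluoromethyl group sits on C5. N4 and N8 are the ends of the azide chain, with N1 in the middle. Two bonds form: N4-C5 and N8-N9. The product ring has five atoms. My questions are plain. How long are the new contacts at the transition state? How far has each come? Does partner A hand charge to partner B, and how much? What does each partner pay in distortion, and how high does the barrier come out?

I take the contacts now. The optimised structure has lengths of 1.88 Å for N4-C5 and 2.22 Å for N8-N9 at the transition state. My destination is an N4-C5 distance of 1.35 Å at the product end of the path and an N8-N9 distance of 1.35 Å.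

Next I need bond orders and charges. The charges are IAO charges and the bond orders are of Wiberg's kind, in the IAO basis, at B3LYP-D3(BJ)/def2-SVP. The new bonds stand at a bond order of 0.43 for N4-C5 at the transition state and a bond order of 0.29 for N8-N9. The two forming bonds have made 28% of their change in bond order on average. Two of the bonds that stay in the ring carry a bond order of 2.18 for N1-N8 and a bond order of 2.48 for C5-N9. Where does that put the saddle point? This is an early transition state. Is there a stop along the way? The path has a single stage.

Now the electrons. Partner A has given up 0.17 e of charge at the transition state, and partner B has taken up 0.17 e of charge at the transition state. I check this atom by atom. N4 has a charge of -0.30 e on N4 at the reactant end of the path and a charge of -0.16 e on N4 at the transition state. N9 has a charge of -0.16 e on N9 at the reactant end of the path and a charge of -0.25 e on N9 at the transition state.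

What does the bending cost? The electronic distortion energy of partner A at B3LYP-D3(BJ)/def2-SVP in the gas phase, 19.5 kcal/mol, is larger than that of partner B, 10.0 kcal/mol. Against that stands an electronic interaction energy of -17.2 kcal/mol between the two distorted partners at the transition state at B3LYP-D3(BJ)/def2-SVP in the gas phase. The 19.5 kcal/mol of electronic energy to distort partner A, the 10.0 kcal/mol of electronic energy to distort partner B and the electronic interaction energy of -17.2 kcal/mol between them add up to the barrier of 12.3 kcal/mol in electronic energy above the separated molecules at B3LYP-D3(BJ)/def2-SVP in the gas phase.

I commit to one height for the climb: a barrier of 17.7 kcal/mol in electronic energy above the separated molecules at ωB97M-V/def2-TZVP//B3LYP-D3(BJ)/def2-SVP in the gas phase. Where does the step end? The calculation closes with a reaction energy in electronic energy between the separate, relaxed molecules of the two sides at ωB97M-V/def2-TZVP//B3LYP-D3(BJ)/def2-SVP in the gas phase that comes to -41.2 kcal/mol.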